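`CC(C)C[CH:9]=[CH2:1].C[C:6](=[O:2])[O:4][OH:3]>>CC(C)C[C@H:9]1[CH2:1][O:3]1.C[C:6]([OH:2])=[O:4]`

Of the bonds that form or break here, has the bond between the two oxygen atoms of the peroxy group come furthest at the transition state?

The alkene `CC(C)C[CH:9]=[CH2:1]` has a terminal double bond with an isobutyl group on its inner carbon. The peracid `C[C:6](=[O:2])[O:4][OH:3]` has an acetyl group bound to a peroxy group that ends in hydrogen. The drawn products are the epoxide `CC(C)C[C@H:9]1[CH2:1][O:3]1` and the acid `C[C:6]([OH:2])=[O:4]`. C1-O3, C9-O3 and H3-O2 form; O3-H3 and O3-O4 break.

For alkene and peracid, and for epoxide and acid, at either end of the path the molecules lie side by side in one complex.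

Bond by bond, the Wiberg order (IAO basis, at B3LYP-D3(BJ)/def2-SVP) at the reactant end of the path, then at the transition state, then at the product end: C1-O3 0.01, 0.34, 0.93; C9-O3 0.01, 0.30, 0.90; H3-O2 0.06, 0.17, 0.72; O3-H3 0.78, 0.69, 0.13; O3-O4 0.97, 0.51, 0.00; O4-C6 1.10, 1.33, 1.73; C1-C9 1.94, 1.51, 1.00; C6-O2 1.75, 1.57, 1.16.

O3-O4 is the bond within the peroxy group, and O3-H3 joins the outer oxygen of that group to its hydrogen. In the calculation, of the bonds that form or break, O3-O4, which breaks, has come furthest at the transition state, 48% of its change in bond order, and O3-H3, which breaks, least, 13%.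

The synchronicity at the transition state is 0.76: it is counted only over the bonds that form or break (C1-O3, C9-O3, H3-O2, O3-H3 and O3-O4), not over those that only change their order, and 1 would mean that all of them have gone through the same share of their change in bond order.

The IAO charges on the named atoms, at B3LYP-D3(BJ)/def2-SVP, in e, again at the reactant end of the path, the transition state and the product end: C1 -0.31, -0.19, -0.07; C9 -0.11, -0.01, 0.08; O3 -0.33, -0.36, -0.39; H3 0.35, 0.34, 0.34; O4 -0.16, -0.35, -0.50; C6 0.51, 0.52, 0.53; O2 -0.45, -0.51, -0.48.

O4 is the inner oxygen of the peroxy group, bound to the carbon of the acetyl group on one side and to O3 on the other. By the computed charges, the largest shift toward negative charge among the named atoms on the way to the transition state is O4's: 0.19 e.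

Of the whole shift in charge on the named atoms about half lies before the transition state.

Reactant end of the path, transition state, product end: in that order, the sum of the Wiberg orders of the changing bonds that end at one atom: O4 (O3-O4 and O4-C6): 2.07, 1.84, 1.73, the transition state's neither the lowest nor the highest of the three by as much as 0.10.

For the passage of O3 from the peracid to the double bond of the alkene the calculation gives a barrier of 23.8 kcal/mol in electronic energy above the separated molecules at ωB97M-V/def2-TZVP//B3LYP-D3(BJ)/def2-SVP in the gas phase.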